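The forecaster thought at once of a sigmatropic shift of an allyl vinyl ether. The structures say as much on inspection. In `C[C:8]([O:2][C@H:9](C(N)=O)[CH:1]=[CH2:4])=[CH2:6]` the oxygen O2 joins two unsaturated arms. On one side stands C8, which bears a methyl group and a double bond to the methylene carbon C6. On the other side stands C9, which bears the carboxamide group and the vinyl group made of C1 and C4. In `C[C:8](=[O:2])[CH2:6][CH2:4]/[CH:1]=[CH:9]\C(N)=O` the ends of the two arms have been joined and the oxygen has become that of a ketone. Read bond by bond, C6-C4 forms and O2-C9 breaks. In the same step C8-O2 rises to a double bond and C9-C1 rises to a double bond, whereas C6-C8 drops to a single bond and C1-C4 drops to a single bond. The six reacting atoms form a ring at the transition state, and the path considered is the boat one, with the carbonyl group of the carboxamide s-cis to the developing C9-C1 double bond.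

On the barrier, the forecaster reasoned that the intrinsic cost of a cyclic six-atom reorganisation would set the scale. It reasoned that a boat arrangement should cost more than a chair, so that the barrier would lie some way above the usual chair value. The methyl group on C8 was thought to help the developing carbonyl group slightly. The carboxamide group was expected to stabilise the product side through conjugation with the new alkene, and the forecaster argued that this would push the cleavage of the carbon-oxygen bond somewhat further along.

On geometry, the forecaster pictured a carbon-oxygen bond stretched beyond a normal single bond but still present. The new carbon-carbon contact was expected to remain long. The forecaster judged that making and breaking would be roughly balanced, and it concluded that the transition state would be central.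

The geometry of the saddle point comes first. The breaking bond starts from O2-C9 at 1.43 Å at the reactant end of the path, and the optimised structure has O2-C9 at 1.95 Å at the transition state. For this distance, the forecast of 1.95 Å for O2-C9 is exactly the calculated value and counts as a hit. The other reacting contact has to arrive at C6-C4 at 1.53 Å at the product end of the path; the saddle point shows C6-C4 at 2.54 Å at the transition state. The forecast of 2.28 Å for C6-C4 is 0.26 Å shorter than the calculated value.

An energy needs its convention stated once: unless something else is named, an energy here is an electronic energy at ωB97X-D/def2-SVP on geometries from B3LYP-D3(BJ)/def2-SVP in the gas phase, and a barrier is counted from the reactant at its lowest located minimum. On that footing the climb to the boat saddle point comes out as a 34.9 kcal/mol barrier in electronic energy above the reactant at its lowest located minimum at ωB97X-D/def2-SVP//B3LYP-D3(BJ)/def2-SVP in the gas phase. Concerning this height, the blind forecast of 32.0 kcal/mol for the barrier in electronic energy above the reactant at its lowest located minimum at ωB97X-D/def2-SVP//B3LYP-D3(BJ)/def2-SVP in the gas phase lies 2.9 kcal/mol under the calculated value. The calculation also finds a reaction energy of -25.9 kcal/mol in electronic energy between the separate, relaxed molecules of the two sides at ωB97X-D/def2-SVP//B3LYP-D3(BJ)/def2-SVP in the gas phase.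

What remains is how far the electronic reorganisation has come at the saddle point. For this, the bond orders are of Wiberg's kind, in the IAO basis and the charges are IAO charges, at B3LYP-D3(BJ)/def2-SVP. The analysis of the saddle point shows a bond order of 0.23 for C6-C4 at the transition state and a bond order of 0.41 for O2-C9. Around the rest of the ring it has a bond order of 1.32 for C8-O2 and a bond order of 1.34 for C9-C1. The remaining pair has a bond order of 1.55 for C6-C8 and a bond order of 1.60 for C1-C4. Expressed as progress, C6-C4 stands at 23% of its change in bond order, while O2-C9 stands at 56% of its change in bond order. Making and breaking are thus less balanced than the forecaster expected, with breaking ahead. The two forming and breaking bonds have made 40% of their change in bond order on average. With regard to the position of the saddle point along the path, the blind forecast that the transition state would be central does not hold: this is an early transition state.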